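What becomes of the atoms of this diazo compound when its chain closes, and what does that one step come to?

Start with the groups along the chain in `C[Si](C)(C)C/[CH:7]=[CH:2]/[C:9](C)=[N+:6]=[N-:5]>>C[Si](C)(C)C[C@H:7]1[CH:2]=[C:9](C)[N:6]=[N:5]1`: C7 carries a trimethylsilylmethyl group and one hydrogen, C2 carries one hydrogen, and C9 carries a methyl group. The silicon atom stands one methylene away from C7. The step drawn here, read from left to right, is a 1,5-electrocyclisation of a vinyldiazo compound to a 3H-pyrazole. On the left stands a single open-chain molecule. C7 and C2 share a double bond, drawn trans, and C9 is doubly bonded to N6, which is doubly bonded in turn to the terminal N5. The drawing puts a formal plus charge on N6 and a formal minus charge on N5. On the right stands a single neutral molecule, a five-membered ring with two adjacent nitrogens. The new bond is C7-N5, which joins the carbon bearing the silylmethyl group to the terminal nitrogen and closes the ring. C7-C2 drops to a single bond, C2-C9 rises to a double bond, and C9-N6 drops to a single bond. The drawing breaks no bond outright. C7 is a stereocentre in the product, drawn with one configuration.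

Each reaction energy is the difference between the reactant and the product, each at its lowest located minimum: what the product side has, less what the reactant side has; a single level serves throughout, B3LYP-D3(BJ)/def2-SVP in the gas phase, for geometries and harmonic frequencies too; throughout this class one molecule becomes another; each species counts as an ideal gas at 1 atm, 298.15 K; what is called the entropy term is minus the temperature times the change of entropy: plus where entropy is lost, minus where it is gained. The electronic reaction energy of this step, -7.5 kcal/mol, becomes -4.5 kcal/mol in free energy: the correction amounts to +3.0 kcal/mol. Of this correction +0.4 kcal/mol is zero-point energy and thermal enthalpy and +2.6 kcal/mol the entropy term. Leaving the class aside and counting all 17,607 computed steps in which one molecule becomes another, none larger than 26 non-hydrogen atoms, the corrections have +0.1 kcal/mol as their median, and four in five of them lie from -1.6 kcal/mol to +3.1 kcal/mol; where no class is known, the rule by the count of molecules adds nothing to the electronic reaction energy; keep a margin of 3.0 kcal/mol. Narrowed to this class (99 counted steps) the median correction is +1.8 kcal/mol and four in five fall between +1.0 kcal/mol and +2.4 kcal/mol; this step's own correction lies over that range. Knowing the class sharpens the estimate: add 1.8 kcal/mol to the electronic reaction energy of a further step to reach the one in free energy, margin 0.8 kcal/mol, that range's farthest reach from its median, which covers at least four in five of the counted steps; a margin here is on the correction alone, not on the reaction energy's own accuracy. On this step the rule by the count of molecules adds nothing: -7.5 kcal/mol against -4.5 kcal/mol computed, 3.0 kcal/mol apart, inside the count's margin of 3.0 kcal/mol. The class's rule yields -7.5 kcal/mol plus 1.8 kcal/mol, that is -5.7 kcal/mol, and leaves 1.2 kcal/mol to the computed -4.5 kcal/mol: outside the class's margin of 0.8 kcal/mol; of the two the class's rule lands nearer. This step's electronic reaction energy is better taken from ωB97M-V/def2-TZVP, which on the same geometries gives -15.7 kcal/mol.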